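`CCC/[CH:6]=[CH:9]\[O:7][CH2:4][CH:5]=[CH2:1]`

Let us draw the ring in which the bonds change: C1, C5, C4, O7, C9, C6, and back to C1. At the saddle point these reacting atoms form a ring of six atoms, and its shape there is a boat. The starting molecule is `CCC/[CH:6]=[CH:9]\[O:7][CH2:4][CH:5]=[CH2:1]`. It is an open chain in which O7 links the allyl part, C4, C5 and C1, to the enol ether part, C9 and C6, and C6 carries the propyl chain.

Now we go round bond by bond. C6-C1 forms. O7-C4 breaks. C9-O7 rises to a double bond, which gives the aldehyde group. C4-C5 rises to a double bond. C6-C9 drops to a single bond, and C5-C1 drops to a single bond. What we have at the end is `CCC[C@@H:6]([CH2:1][CH:5]=[CH2:4])[CH:9]=[O:7]`, with C6 now a stereocentre bearing the propyl chain, the allyl group and the aldehyde group.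

The saddle point and the minima on both sides were optimised at B3LYP-D3(BJ)/def2-SVP in the gas phase. Every other level we write on the board is a single point on those structures. Two questions are open. How high is the barrier at the level of the geometries? What do the other two levels make of the same structures?

Here is our convention for the board: energies are given in electronic energy at B3LYP-D3(BJ)/def2-SVP in the gas phase, unless something else is named, and a barrier is counted from the reactant at its lowest located minimum.

For the barriers, keeping the structures of the saddle point and of the minima on both sides as B3LYP-D3(BJ)/def2-SVP gave them, the barrier in electronic energy above the reactant at its lowest located minimum in the gas phase is 30.5 kcal/mol at B3LYP-D3(BJ)/def2-SVP, 31.2 kcal/mol at B3LYP/6-31G(d) and 28.4 kcal/mol at B3LYP-D3(BJ)/def2-TZVP.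

The two sides of the step come next. The calculation gives a reaction energy of -16.0 kcal/mol in electronic energy between the separate, relaxed molecules of the two sides at B3LYP-D3(BJ)/def2-SVP in the gas phase. On the same structures we find a reaction energy of -15.0 kcal/mol in electronic energy between the separate, relaxed molecules of the two sides at B3LYP/6-31G(d)//B3LYP-D3(BJ)/def2-SVP in the gas phase. The remaining single points yield a reaction energy of -15.5 kcal/mol in electronic energy between the separate, relaxed molecules of the two sides at B3LYP-D3(BJ)/def2-TZVP//B3LYP-D3(BJ)/def2-SVP in the gas phase.

Now the shifts of the barrier, in the same order of levels. For the one, set against B3LYP-D3(BJ)/def2-SVP, B3LYP/6-31G(d)//B3LYP-D3(BJ)/def2-SVP moves the barrier, counted from the reactant at its lowest located minimum, by 0.7 kcal/mol, which counts as about the same, both in electronic energy in the gas phase. For the other, set against B3LYP-D3(BJ)/def2-SVP, B3LYP-D3(BJ)/def2-TZVP//B3LYP-D3(BJ)/def2-SVP lowers the barrier, counted from the reactant at its lowest located minimum, by 2.0 kcal/mol, both in electronic energy in the gas phase.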